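Which bonds are new and which are gone between the two sides of `C[C-:6]([N+:3](c1ccncc1)=[CH2:4])[CH:2]=[C:10](C)[CH3:7]>>C/[C:6]([N:3](c1ccncc1)[CH3:4])=[CH:2]/[C:10](C)=[CH2:7]`?

In the reactant `[CH2:4]=[N+:3](c1ccncc1)[C-:6](C)[CH:2]=[C:10](C)[CH3:7]`, C4 is a methylene end, double-bonded to N3. N3 carries a formal positive charge and a pyridine ring, joined through the ring carbon para to the ring nitrogen. The neighbouring C6 carries a formal negative charge and a methyl group. C7 is a methyl carbon on C10, and C10 stands in a double bond to C2 and bears a further methyl group. The step drawn here, read from left to right, is a [1,6] shift of hydrogen from a methyl group, cis to the dipole on the far carbon of the vinyl group, to the methylene end of a vinyl azomethine ylide, giving an N-methyl-1-aminodiene.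

The product is `[CH2:7]=[C:10](C)/[CH:2]=[C:6](/C)[N:3]([CH3:4])c1ccncc1`, a molecule with no formal charge on any atom. H7 is bonded to C7 on the reactant side and to C4 on the product side: the H7-C4 bond is new and the H7-C7 bond is gone. C4 is the carbon of a methyl group on N3 in the product, and N3-C4 drops to a single bond. C7-C10 rises to a double bond, which makes C7 a methylene end. C10-C2 drops to a single bond. C2-C6 rises to a double bond, and N3 is attached to that double bond at C6. The C2-C6 double bond is drawn with C10 trans to the methyl group on C6 and cis to N3.

Throughout this class one molecule becomes another; both reaction energies are taken between the reactant and the product, each at its lowest located minimum, the reactant side's energy being taken off the product side's; geometries, harmonic frequencies and energies are all computed at B3LYP-D3(BJ)/def2-SVP in the gas phase; the free energies refer to 298.15 K and to ideal gases at 1 atm each; by the entropy term is meant minus the temperature times the step's change of entropy: plus where entropy falls, minus where it rises. The electronic reaction energy of this step, -30.1 kcal/mol, becomes -28.6 kcal/mol in free energy: the correction amounts to +1.5 kcal/mol. As many molecules come out as went in, so free motion is neither won nor lost to speak of: the entropy term alone comes to +0.2 kcal/mol; zero-point energy and thermal enthalpy account for the other +1.3 kcal/mol of the correction. Class aside, over 17,607 computed steps in which one molecule becomes another, none larger than 26 non-hydrogen atoms, the median correction is +0.1 kcal/mol, four in five from -1.6 kcal/mol to +3.1 kcal/mol; so the rule by the count of molecules reads, for a step of no known class: its electronic reaction energy unchanged, with 3.0 kcal/mol as the margin. Within the class, over 127 counted steps, the correction has its median at +1.4 kcal/mol; +0.3 kcal/mol to +2.5 kcal/mol holds four of five; the step told here stands inside that range. For a further step of the class: add 1.4 kcal/mol to its electronic reaction energy to obtain the one in free energy; margin 1.1 kcal/mol, that range's farthest reach from its median, which covers at least four in five of the counted steps; what the margin covers is the correction's spread, not the error of a reaction energy; 1.1 kcal/mol on a median correction of 1.4 kcal/mol: more than half: what the class adds for a further step is the direction of the correction more than a number. This step by the count of molecules: -30.1 kcal/mol unchanged, against -28.6 kcal/mol from the calculation, a gap of 1.5 kcal/mol, inside the count's margin of 3.0 kcal/mol. The class's rule, worked likewise: -30.1 kcal/mol plus 1.4 kcal/mol gives -28.7 kcal/mol, and that lies 0.1 kcal/mol from the computed -28.6 kcal/mol, inside the class's margin of 1.1 kcal/mol; the nearer estimate is the class's.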